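`N#Cc1ccc([C@H:9]([CH:8]=[CH2:5])[O:3][C:1]#[N:2])cc1`

The bond to be made is N2-C5, between the nitrogen of the cyanate group and the terminal methylene carbon of the vinyl group, and the bond to be broken is O3-C9, between the cyanate oxygen and the benzylic carbon. The reactant is `C=C[C@H](OC#N)c1ccc(C#N)cc1`, with the labels `N#Cc1ccc([C@H:9]([CH:8]=[CH2:5])[O:3][C:1]#[N:2])cc1`. Its carbon C9 is a stereogenic centre and carries four groups: a hydrogen, a benzene ring, the vinyl group made up of C8 and C5, and the cyanate oxygen O3. The benzene ring has a cyano group para to C9. O3 is bonded to C9 and to C1, and C1 is triply bonded to N2. The whole change is written `N#Cc1ccc([C@H:9]([CH:8]=[CH2:5])[O:3][C:1]#[N:2])cc1>>N#Cc1ccc(/[CH:9]=[CH:8]\[CH2:5][N:2]=[C:1]=[O:3])cc1`. Four further bonds change in the same step: C1-O3 rises to a double bond, C9-C8 rises to a double bond, C8-C5 drops to a single bond, and N2-C1 goes from a triple to a double bond. At the transition state the reacting atoms form a ring of six atoms. The product is `N#Cc1ccc(/C=C\CN=C=O)cc1`, with the labels `N#Cc1ccc(/[CH:9]=[CH:8]\[CH2:5][N:2]=[C:1]=[O:3])cc1`, an isomer of the reactant. In it, the benzene ring remains on C9, and its para cyano group is unchanged as drawn. C9 and C8 each carry one hydrogen and are the two carbons of the new alkene, and C9 is no longer stereogenic. The benzene ring and the methylene carbon C5 stand on the same side of this double bond as drawn. C5 now carries the isocyanate group, in which N2 is doubly bonded to C1 and C1 is doubly bonded to O3. This reaction's class has a card, which rests on 48 reactions of our own computing; each is, as drawn, a [3,3]-sigmatropic rearrangement of an allylic cyanate or thiocyanate to an isocyanate or isothiocyanate, and has a path that joins its two ends; all of them are computed here along the path that forms the new stereogenic double bond in the (Z) form, and start from an allyl cyanate or allyl thiocyanate. The level is ωB97M-V/def2-TZVP//B3LYP-D3(BJ)/def2-SVP in the gas phase, the energies are electronic, and a barrier counts from the minimum at the reactant end of the path. The card's barriers have a median of 17.6 kcal/mol; eight of ten lie between 14.2 kcal/mol and 19.8 kcal/mol. How far such an estimate carries, the members show: left out in turn and given the median of the others, they are missed by 2.0 kcal/mol on the mean; for 67% of them the estimate lies within two kcal/mol. This reaction's own estimate, made without it, is 17.6 kcal/mol. The calculation gives a barrier of 17.0 kcal/mol. Among the card's barriers this one lies inside the span that holds eight of ten. The estimate is 0.6 kcal/mol too high; this miss is smaller than the card's mean error, 2.0 kcal/mol. At the saddle point, N2-C5: between 2.40 Å and 2.65 Å in eight of ten of the card's reactions, 2.56 Å by the card's estimate, 2.56 Å in the calculation; O3-C9: between 1.97 Å and 2.13 Å in eight of ten of the card's reactions, 2.05 Å by the card's estimate, 2.03 Å in the calculation. Judged by how far the bond changes have come, the transition state is early.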